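`CCOC(=O)[C:5]1=[C:1](C(=O)OC)[C:10](=[O:7])[C:8](=[O:3])[O:2]1`

Bonds to keep straight here are O2-C8 and C8-C10, in `CCOC(=O)[C:5]1=[C:1](C(=O)OC)[C:10](=[O:7])[C:8](=[O:3])[O:2]1>>CCOC(=O)[C:5]([C:1](C(=O)OC)=[C:10]=[O:7])=[O:2].[C-:8]#[O+:3]`. As drawn, from left to right, this step is a loss of carbon monoxide from a furan-2,3-dione to an alpha-oxoketene.

The reactant is built on a five-membered ring of O2, C5, C1, C10 and C8, with a drawn double bond between C5 and C1. C10 and C8 are neighbouring ring carbons, and each carries an oxygen outside the ring by a double bond: O7 on C10, O3 on C8. C8 is also the ring carbon joined to O2. Outside the ring, C5 bears the ethyl ester group and C1 bears the methyl ester group. No ring atom carries a hydrogen, and both ester groups stay intact as drawn.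

Two bonds break, O2-C8 and C8-C10, and these are the two ring bonds at C8. The ring is gone, and no pair of atoms that started apart ends up bonded. C8-O3 rises to a triple bond, and this pair leaves as carbon monoxide, drawn with a negative formal charge on C8 and a positive one on O3. In the open-chain product, O2-C5 rises to a double bond, and C5 becomes a ketone carbon bearing O2, the ethyl ester group and C1. C1-C5 drops to a single bond. C10-C1 rises to a double bond, which gives the ketene unit: C10 now has double bonds to both C1 and O7, and C1 keeps the methyl ester group. C10-O7 is drawn double on both sides of the arrow.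

Gas phase, electronic energies, barriers from the reactant at its lowest located minimum; the geometries come from B3LYP-D3(BJ)/def2-SVP. This step's barrier reads 23.0 kcal/mol at B3LYP-D3(BJ)/def2-SVP and 19.7 kcal/mol at B3LYP-D3(BJ)/def2-TZVP, a move by -3.3 kcal/mol. Eight of ten of the 219 steps of its class computed alike show a move between -4.3 kcal/mol and -2.9 kcal/mol, with a median of -3.4 kcal/mol: this step lies inside that span. In eight of ten or more of these steps the class's median, added to the barrier at B3LYP-D3(BJ)/def2-SVP, gave the barrier at B3LYP-D3(BJ)/def2-TZVP to within 0.9 kcal/mol: on a next step of the class computed alike allow for that much. For this step too the sum came within the allowance: 19.6 kcal/mol, 0.1 kcal/mol from its barrier at B3LYP-D3(BJ)/def2-TZVP.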